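Before any number is quoted, what do the drawn structures alone say? The reactant `[H]/[O+]=[C-:6]/[CH:8]1C(=O)N[C:3]1=O` is a four-membered ring holding one nitrogen, two carbonyl carbons and C8. Both carbonyl carbons are bonded to the nitrogen and to C8, and one of them is C3. Outside the ring, C8 carries a hydrogen and the carbon C6. That carbon is drawn with a negative formal charge and a double bond to an oxygen that bears a hydrogen and a positive formal charge. The product `O=C1N[C:3](=O)[C:6](O)=[CH:8]1` is a five-membered ring in which C6, now carrying a hydroxyl group, stands between C3 and C8.

Which bonds have to change for that? C3-C6 forms, C3-C8 breaks, C6-C8 rises to a double bond, and the bond from C6 to its oxygen drops to a single bond. C3 leaves C8 and arrives at the neighbouring C6, so one carbon is taken into the ring. At the saddle point the reacting atoms C3, C6 and C8 form a ring of three atoms.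

How high is the barrier to this shift, and does the answer depend on the level that is asked? A convention has to be fixed before either question can be taken up: energies are given in electronic energy at B3LYP-D3(BJ)/def2-SVP in the gas phase, unless something else is named, and a barrier is counted from the minimum at the reactant end of the path. The saddle point and the minima on both sides were optimised at B3LYP-D3(BJ)/def2-SVP, and every other level enters as a single point on those structures.

What does each level give for the barrier? Taking the levels by name, with the saddle point and the minima on both sides kept as optimised at B3LYP-D3(BJ)/def2-SVP, the barrier in electronic energy above the minimum at the reactant end of the path in the gas phase comes to 11.7 kcal/mol at B3LYP-D3(BJ)/def2-SVP, 11.8 kcal/mol at B3LYP/def2-SVP, 11.5 kcal/mol at M06-2X/def2-TZVP and 12.5 kcal/mol at ωB97M-V/def2-TZVP.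

Where does the path end in energy? For the geometry's own level the calculation finds a reaction energy in electronic energy between the minima at the two ends of the path at B3LYP-D3(BJ)/def2-SVP in the gas phase that comes to -72.8 kcal/mol. Leaving the dispersion term out yields a reaction energy in electronic energy between the minima at the two ends of the path at B3LYP/def2-SVP//B3LYP-D3(BJ)/def2-SVP in the gas phase that comes to -71.9 kcal/mol. The next level in the row returns a reaction energy in electronic energy between the minima at the two ends of the path at M06-2X/def2-TZVP//B3LYP-D3(BJ)/def2-SVP in the gas phase that comes to -71.4 kcal/mol. The remaining level has a reaction energy in electronic energy between the minima at the two ends of the path at ωB97M-V/def2-TZVP//B3LYP-D3(BJ)/def2-SVP in the gas phase that comes to -68.3 kcal/mol.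

What belongs to the dispersion term alone? In the computed barrier, at B3LYP-D3(BJ)/def2-SVP, in electronic energy, the D3(BJ) dispersion term moves the barrier, counted from the minimum at the reactant end of the path, by 0.1 kcal/mol, which counts as about the same.

How far does each single-point level stand from the geometry's own? For the barrier, set against B3LYP-D3(BJ)/def2-SVP, M06-2X/def2-TZVP//B3LYP-D3(BJ)/def2-SVP moves the barrier, counted from the minimum at the reactant end of the path, by 0.3 kcal/mol, which counts as about the same, both in electronic energy in the gas phase. For the remaining level, set against B3LYP-D3(BJ)/def2-SVP, ωB97M-V/def2-TZVP//B3LYP-D3(BJ)/def2-SVP moves the barrier, counted from the minimum at the reactant end of the path, by 0.8 kcal/mol, which counts as about the same, both in electronic energy in the gas phase.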